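The groups on and next to the reacting atoms can be read from the drawing: `C/C(C1OCCO1)=[C:1]1/[CH2:5][C:2](=O)[O:4]1>>CC(C1OCCO1)=[C:1]=[CH2:5].O=[C:2]=[O:4]`. The step drawn here, read from left to right, is a loss of carbon dioxide from a 4-alkylidene beta-lactone to an allene.

What does the reactant hold? The reactant `C/C(=[C:1]1/[CH2:5][C:2](=O)[O:4]1)C1OCCO1` has a four-membered ring of three carbons and one oxygen. C2 is the carbonyl carbon of that ring, bonded to O4 and C5. C5 is a methylene carbon with two hydrogens, bonded to C1. C1 bears no hydrogen; it is bonded to O4 and double-bonded to a carbon outside the ring. That outer carbon bears a methyl group and a dioxolane ring, joined through the carbon between the two dioxolane oxygens.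

Which bonds change? C5-C2 breaks, and O4-C1 breaks. C2-O4 rises to a double bond, and C5-C1 rises to a double bond.

Where do the atoms end up? C2 and O4 stand with the carbonyl oxygen in the carbon dioxide `O=C=O`. C1 becomes the central carbon of the allene `[CH2:5]=[C:1]=C(C)C1OCCO1`, with a double bond on each side, and C5 becomes its methylene end.

No structure was relaxed in a solvent model: each such model acts on the gas-phase geometries as they are; the barriers told here are electronic energies, all at B3LYP-D3(BJ)/def2-SVP; the zero of every barrier is the reactant at its lowest located minimum. For this step the calculation gives a barrier of 46.4 kcal/mol in the gas phase and of 44.3 kcal/mol in a conductor-like polarizable continuum model of toluene, a shift of -2.1 kcal/mol with the change of medium. Among the steps counted for the class, 60 in all, the barrier shifts by a median of -1.1 kcal/mol, in eight of ten steps by -1.9 kcal/mol to -0.2 kcal/mol; this step belongs to those counted and lies below that span. With a further step of the class in view, take 1.1 kcal/mol off its barrier in the gas phase to estimate the one in the conductor-like model of toluene; that estimate has a margin of 0.9 kcal/mol, the span's greatest distance from the median; no error of a continuum model is in that margin, only the spread of the shift; with 0.9 kcal/mol of margin on 1.1 kcal/mol, eight cases of ten share the sign of the shift, while its size runs from -1.9 kcal/mol to -0.2 kcal/mol. With this step's own numbers the rule reads 46.4 kcal/mol less 1.1 kcal/mol, or 45.3 kcal/mol; in the conductor-like model of toluene the calculation finds 44.3 kcal/mol; the two lie 1.0 kcal/mol apart, outside the margin; the barrier in the gas phase, left as it is, lies 2.1 kcal/mol from the value computed in the conductor-like model of toluene.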